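In `CC(C)(C)[N:1]=[N+:3]=[N-:2].C/[CH:9]=[CH:7]/CO>>CC(C)(C)[N:1]1[N:3]=[N:2][C@H:9](C)[C@H:7]1CO`, a tert-butyl group sits on N1 of the azide, a methyl group on C9 of the alkene and a hydroxymethyl group on C7. N3 is the central nitrogen, bonded to N1 and N2, and N2 is the terminal nitrogen with no substituent. Each alkene carbon carries one hydrogen and one substituent, and the two substituents stand trans across C7-C9. As drawn, from left to right, this step is a 1,3-dipolar cycloaddition of an azide to an alkene. N1-C7 and N2-C9 form. N1-N3 drops to a single bond, and C7-C9 drops to a single bond. At the transition state N1, N3, N2, C9 and C7 form a ring of five atoms. In the product N1 is bonded to C7, so the tert-butyl group stands next to the carbon that bears the hydroxymethyl group.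

The forecaster reasoned that mild donors like the methyl and hydroxymethyl groups would give neither frontier orbital of the azide a strong partner. It expected the substituent on each alkene carbon and the tert-butyl group beside C7 to raise the barrier above that of additions to alkenes with one substituent. The forecaster reasoned that trading one carbon-carbon pi bond and one nitrogen-nitrogen pi bond for two nitrogen-carbon sigma bonds should be favourable. It expected the new ring, its weak nitrogen-nitrogen single bond and the tert-butyl group to give part of that gain back.

For the energies that follow, the level is ωB97M-V/def2-TZVP//B3LYP-D3(BJ)/def2-SVP in the gas phase, the energies are given in electronic energy and a barrier is counted from the separated molecules, unless something else is named. The calculation finds a 21.5 kcal/mol barrier at ωB97M-V/def2-TZVP//B3LYP-D3(BJ)/def2-SVP in the gas phase, in electronic energy, above the separated molecules for this saddle point. Against that value, the blind forecast of 26.0 kcal/mol for the barrier in electronic energy above the separated molecules at ωB97M-V/def2-TZVP//B3LYP-D3(BJ)/def2-SVP in the gas phase turned out 4.5 kcal/mol too high.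

A second count for the same saddle point gives a 26.9 kcal/mol barrier at ωB97M-V/def2-TZVP//B3LYP-D3(BJ)/def2-SVP in the gas phase, in electronic energy, above the complex of the two partners. Counted from the complex of the two partners the barrier in electronic energy at B3LYP-D3(BJ)/def2-SVP in the gas phase is 8.6 kcal/mol higher than counted from the separated molecules. One caution: in a basis of this size each partner borrows the other's basis functions once the two are close, which lowers the complex and the transition state by a few kcal/mol against the separated molecules (basis-set superposition).

The next thing to vary is the level of theory, with the geometries held fixed.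

On the geometries optimised at B3LYP-D3(BJ)/def2-SVP, the saddle point's and those of the minima on both sides, the barrier in electronic energy above the separated molecules in the gas phase comes to 14.5 kcal/mol at B3LYP-D3(BJ)/def2-SVP, 19.0 kcal/mol at PBE0-D3(BJ)/def2-TZVP, 20.6 kcal/mol at ωB97X-D/6-311+G(d,p), 23.5 kcal/mol at ωB97X-D/def2-TZVP and 21.5 kcal/mol at ωB97M-V/def2-TZVP. The shifts against the geometry's own level come next. Going from B3LYP-D3(BJ)/def2-SVP to PBE0-D3(BJ)/def2-TZVP//B3LYP-D3(BJ)/def2-SVP, in electronic energy in the gas phase, raises the barrier, counted from the separated molecules, by 4.5 kcal/mol. Going from B3LYP-D3(BJ)/def2-SVP to ωB97X-D/6-311+G(d,p)//B3LYP-D3(BJ)/def2-SVP, in electronic energy in the gas phase, raises the barrier, counted from the separated molecules, by 6.1 kcal/mol. Going from B3LYP-D3(BJ)/def2-SVP to ωB97X-D/def2-TZVP//B3LYP-D3(BJ)/def2-SVP, in electronic energy in the gas phase, raises the barrier, counted from the separated molecules, by 9.0 kcal/mol.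

The medium comes last, with two continuum models for each of two solvents. For the first solvent, going from the gas phase to a conductor-like polarizable continuum model of acetonitrile at B3LYP-D3(BJ)/def2-SVP, in electronic energy, raises the barrier, counted from the separated molecules, by 2.4 kcal/mol; going from the gas phase to the SMD (solvation model based on density) continuum model of acetonitrile at B3LYP-D3(BJ)/def2-SVP, in electronic energy, raises the barrier, counted from the separated molecules, by 1.3 kcal/mol. For the second, going from the gas phase to a conductor-like polarizable continuum model of toluene at B3LYP-D3(BJ)/def2-SVP, in electronic energy, raises the barrier, counted from the separated molecules, by 1.4 kcal/mol; going from the gas phase to the SMD (solvation model based on density) continuum model of toluene at B3LYP-D3(BJ)/def2-SVP, in electronic energy, moves the barrier, counted from the separated molecules, by 0.4 kcal/mol: the two values count as about the same.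

The path ends with a -18.2 kcal/mol reaction energy at B3LYP-D3(BJ)/def2-SVP in the gas phase, in electronic energy, between the minima at the two ends of the path. The same two minima show a -24.2 kcal/mol reaction energy at ωB97M-V/def2-TZVP//B3LYP-D3(BJ)/def2-SVP in the gas phase, in electronic energy, between the minima at the two ends of the path. The relaxed molecules show a -30.5 kcal/mol reaction energy at ωB97M-V/def2-TZVP//B3LYP-D3(BJ)/def2-SVP in the gas phase, in electronic energy, between the separate, relaxed molecules of the two sides. The blind forecast of -20.0 kcal/mol for the reaction energy in electronic energy between the separate, relaxed molecules of the two sides at ωB97M-V/def2-TZVP//B3LYP-D3(BJ)/def2-SVP in the gas phase turned out 10.5 kcal/mol too high.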